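On seeing the structures, the forecaster thought of a four-electron ring closure in which the two chain ends would twist toward each other. The starting material is `C/[CH:3]=[C:8](/N)[N:6]=[C:5](N)N`, an open chain running C3, C8, N6, C5, and the product is `C[CH:3]1[C:5](N)(N)[N:6]=[C:8]1N`. As drawn, C5-C3 forms and closes a ring of four atoms. In the same step C8-C3 drops to a single bond, C8-N6 rises to a double bond, and C5-N6 drops to a single bond. C3 bears a methyl group, C8 bears one amino group, and C5 bears two.

The forecaster reasoned that the amino group on C8 should make C3 the nucleophilic end of the chain. It reasoned that C5 should be the electrophilic end, and that its two amino groups would leave it somewhat reluctant to take a new bond. This polar pairing was expected to ease the closure. Against that help the forecaster expected a price for making the small ring and for giving up the conjugation along the chain. From an energy-costly closure the forecaster inferred that the transition state would come late, with the ring substantially made. The new bond was therefore expected to be on the short side at that point. Weighing the polar help against these costs, the forecaster guessed a barrier for the step.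

Now to what the calculation gives. A word on terms: by bond order is meant the Wiberg bond order in the IAO basis, by charge the IAO charge, at B3LYP-D3(BJ)/def2-SVP. The polar picture can be held against the charges: the calculation gives -0.30 e on C3 at the reactant end of the path and 0.37 e on C5. At the saddle point it finds -0.34 e on C3 at the transition state and 0.38 e on C5. The geometry there has C5-C3 at 2.21 Å, and the closed ring has C5-C3 at 1.59 Å at the product end of the path. The new bond shows a bond order of 0.40 for C5-C3 at the transition state, and C5-C3 has covered 42% of the way to its product bond order. Around the rest of the ring the calculation gives a bond order of 1.20 for C8-C3, a bond order of 1.45 for C8-N6 and a bond order of 1.17 for C5-N6. The saddle point carries a single imaginary frequency of 453i cm-1, and the path has a single stage.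

How high is the climb? Here energies are given in electronic energy at ωB97M-V/def2-TZVP//B3LYP-D3(BJ)/def2-SVP in the gas phase, unless something else is named, and a barrier is counted from the minimum at the reactant end of the path. The calculation gives a barrier of 42.9 kcal/mol in electronic energy above the minimum at the reactant end of the path at ωB97M-V/def2-TZVP//B3LYP-D3(BJ)/def2-SVP in the gas phase. For the ring closure as a whole it gives a reaction energy of 11.5 kcal/mol in electronic energy between the minima at the two ends of the path at ωB97M-V/def2-TZVP//B3LYP-D3(BJ)/def2-SVP in the gas phase.

That leaves the guesses, one at a time. On the length of the new bond, the blind forecast of 2.12 Å for C5-C3 at the transition state came out 0.09 Å too short, which counts as a hit. On where the saddle point lies along the path, the blind forecast that the transition state would be late does not hold: this is a central transition state. On the height of the climb, the blind forecast of 32.0 kcal/mol for the barrier in electronic energy above the minimum at the reactant end of the path at ωB97M-V/def2-TZVP//B3LYP-D3(BJ)/def2-SVP in the gas phase came out 10.9 kcal/mol too low.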